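The bond that has to be made in `CO/[C:6](=[N:2]\C)[N-:9][N+:3]#[C:5]c1ccc(C#N)cc1>>CO[c:6]1[n:2](C)[c:5](-c2ccc(C#N)cc2)[n:3][n:9]1` is C5-N2, and no pair of bonded atoms has to come apart. The step drawn here, read from left to right, is a ring closure of an N-imidoyl nitrile imine to a 4H-1,2,4-triazole. The reactant is an open chain of five reacting atoms, C5, N3, N9, C6 and N2, with C5 and N2 at its two ends. C5 is a carbon with two neighbours: it is joined to N3 by a triple bond and bears a benzene ring, which carries a cyano group para to C5. N3 carries a formal positive charge, and its neighbour N9 carries a formal negative charge. C6, bonded to N9, bears a methoxy group and is double-bonded to N2, and N2 in turn bears a methyl group. The new bond C5-N2 closes the chain on itself, joining the carbon of the triple bond to the nitrogen of the double bond. In the same step, C5-N3 drops to a double bond in the Kekulé drawing of the product, C6-N2 drops to a single bond, and N9-C6 rises to a double bond. What is new in the product `CO[c:6]1[n:9][n:3][c:5](-c2ccc(C#N)cc2)[n:2]1C` is a neutral five-membered ring of three nitrogen and two carbon atoms, in which N2 is bonded to both ring carbons and to its methyl group, and neither N3 nor N9 bears a formal charge. One level throughout, B3LYP-D3(BJ)/def2-SVP, geometries and harmonic frequencies included; 298.15 K, an ideal gas at 1 atm; in this class one molecule passes through the saddle point; each barrier is taken from the reactant at its lowest located minimum. Three terms lead from the electronic barrier to the free energy of activation: zero-point energy, thermal enthalpy, and minus the temperature times the entropy, each as a change. This step's barrier goes from 5.4 kcal/mol in electronic energy to 6.0 kcal/mol in free energy: by +0.6 kcal/mol. Taken alone the entropy term amounts to +1.5 kcal/mol; with one molecule, translation is kept and rotation nearly so, and what changes is vibration. The median of the corrections over 65 counted steps of this class is +0.6 kcal/mol; between 0.0 kcal/mol and +1.2 kcal/mol lie four of five; the step told here lies inside that range. The rule to carry over: electronic barrier plus 0.6 kcal/mol gives the barrier in free energy, within 0.6 kcal/mol for at least four in five counted steps. Here: 6.0 kcal/mol by the sum, 6.0 kcal/mol by the calculation: 0.0 kcal/mol apart, inside the margin.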